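As drawn, the step is `O(c1c(c(cc(c1)CNc1nc2c(nc(N)nc2[n:5]c1)N)OC)OC)C.C[CH2:9][Br:7]>>c12c(c(nc(n1)N)N)nc(c[n+:5]2[CH2:9]C)NCc1cc(OC)c(OC)c(c1)OC.[Br-:7]`. N5 is a ring nitrogen with no hydrogen on it. One neighbour of N5 is a ring carbon with one hydrogen, and the other is a carbon shared by the two fused rings. The next ring carbon beyond the hydrogen-bearing one carries an amino nitrogen linked to a benzyl group with three methoxy groups. C9 carries Br7, a methyl group and two hydrogens. In the product, N5 bears the ethyl group and a formal positive charge, and Br7 stands alone as bromide.

The step is an SN2 attack on an alkyl halide by the ring nitrogen of a pyridine-type ring.

N5-C9 forms and C9-Br7 breaks in the same step. How high is the saddle point of this step? In which kind of energy, and counted from which zero?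

To give one number a convention is needed: the scale is gas-phase electronic energy, from the separate molecules, unless noted. Both energies and geometries were obtained with a neural network potential, OrbMol v2. On that footing the saddle point stands at a 24.0 kcal/mol barrier in electronic energy above the isolated molecules. One initial conformer lies behind the barrier.

What does the kind of energy do to this number? In the treatment of low modes after Grimme, the entropy of each vibration lies between that of a harmonic oscillator and that of a free rotor, the softer the vibration the closer to the rotor, while zero-point energy and enthalpy stay harmonic. Free energy (low modes treated after Grimme, at 298 K and 1 atm) in place of electronic energy lifts the barrier counted from the separated molecules by 13.4 kcal/mol. The saddle point then shows a 37.4 kcal/mol barrier in free energy above the isolated molecules.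

What of the zero of the count? The electronic barrier is 6.7 kcal/mol higher from the two partners' complex than from the separate molecules. The calculation places the saddle point at a 30.7 kcal/mol barrier in electronic energy above the two partners' complex. In free energy the figure is a 32.0 kcal/mol barrier in free energy above the two partners' complex. The potential approximates ωB97M-V with def2-TZVPD.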